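How high is the barrier of the step `C[N-:8][N+:1]#[C:4]C(F)(F)F.CC[C:2](C(=O)OC)=[CH2:6]>>CC[C@:2]1(C(=O)OC)[C:4](C(F)(F)F)=[N:1][N:8](C)[CH2:6]1`, and what does its transition state look like?

The forecaster could see the structures, the bonds that change, the level, the medium and the question asked; it could see no number of the calculation. Partner A is `C[N-:8][N+:1]#[C:4]C(F)(F)F`, which bears N1, C4 and N8, and partner B is `[CH2:6]=[C:2](CC)C(=O)OC`, which bears C2 and C6. In partner A, N1 stands between N8, which carries a methyl group, and C4, which carries the trifluoromethyl group. In partner B, C2 carries an ethyl group and the methyl ester group, and C6 is the methylene end of the double bond. C4-C2 and N8-C6 are the two bonds that form, so C2, C4, N1, N8 and C6 close a ring of five atoms in the product. C2-C6 drops to a single bond, and C4-N1 drops from a triple to a double bond.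

As drawn, from left to right, this step is a 1,3-dipolar cycloaddition of a nitrile imine to an alkene.

The forecaster reasoned that the trifluoromethyl group would make C4 the electrophilic end of the dipole and that N8 would be its nucleophilic end. It reasoned that the ester group would make C6 the electron-poorer end of the alkene. It expected N8-C6 to be the shorter forming bond, since that bond would form at the unsubstituted methylene end and would involve the anionic nitrogen. It expected C4-C2 to be noticeably longer, since C2 would become a quaternary carbon flanked by the ethyl and ester groups. The forecaster reasoned that the barrier in free energy would hold an enthalpic cost and an entropic penalty for bringing two molecules together. The forecaster expected a strongly exergonic step, since two new single bonds would form at the cost of a pi bond and the dipole. It concluded that the transition state should be early, with both forming bonds still long.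

Now the calculation takes over, and what follows is free energy (harmonic, 1 M) at ωB97M-V/def2-TZVP on geometries from B3LYP-D3(BJ)/def2-SVP in the gas phase, with each barrier counted from the separated molecules, wherever nothing else is named. For the height of the step, the calculation gives a 19.1 kcal/mol barrier above the separated molecules, in free energy (harmonic, 1 M) at ωB97M-V/def2-TZVP//B3LYP-D3(BJ)/def2-SVP in the gas phase. The blind forecast of 20.0 kcal/mol for the barrier in free energy (harmonic, 1 M) above the separated molecules at ωB97M-V/def2-TZVP//B3LYP-D3(BJ)/def2-SVP in the gas phase turned out 0.9 kcal/mol too high, which counts as a hit. The step as a whole comes with a -52.5 kcal/mol reaction energy between the separate, relaxed molecules of the two sides, in free energy (harmonic, 1 M) at ωB97M-V/def2-TZVP//B3LYP-D3(BJ)/def2-SVP in the gas phase.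

Next come the distances. The finished ring has C4-C2 measuring 1.54 Å at the product end of the path and N8-C6 measuring 1.46 Å. At the saddle point the optimised structure has C4-C2 measuring 2.40 Å at the transition state. The forecast of 2.42 Å for C4-C2 turned out 0.02 Å too long, which counts as a hit. The other forming bond shows N8-C6 measuring 2.34 Å. The forecast of 2.20 Å for N8-C6 turned out 0.14 Å too short, which counts as a hit.

What do the frontier orbitals of the separate partners look like? Partner A has the HOMO of partner A at -7.0 eV at B3LYP-D3(BJ)/def2-SVP and the LUMO of partner A at -1.5 eV at B3LYP-D3(BJ)/def2-SVP. Partner B has the HOMO of partner B at -7.4 eV at B3LYP-D3(BJ)/def2-SVP and the LUMO of partner B at -1.2 eV at B3LYP-D3(BJ)/def2-SVP. The gap from the HOMO of partner A to the LUMO of partner B at B3LYP-D3(BJ)/def2-SVP, 5.8 eV, and the gap from the HOMO of partner B to the LUMO of partner A at B3LYP-D3(BJ)/def2-SVP, 5.9 eV, are about the same.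

The charges are IAO charges and the bond orders are of Wiberg's kind, in the IAO basis, at B3LYP-D3(BJ)/def2-SVP. How much charge has passed between the partners at the saddle point? Partner A has given up 0.04 e of charge at the transition state, and partner B has taken up 0.04 e of charge at the transition state. And what has become of the bonds there? The two new bonds show C4-C2 with a bond order of 0.20 at the transition state and N8-C6 with a bond order of 0.24. The bonds already present in the partners show C4-N1 with a bond order of 2.03, C2-C6 with a bond order of 1.62 and N8-N1 with a bond order of 1.52. C4-C2 has covered 21% of the way to its product bond order, and N8-C6 has covered 24% of the way to its product bond order. On average the two forming bonds stand at 23% of their change in bond order. The path runs in one stage, and along the path N8-C6 and C4-C2 change together. Concerning the position of the saddle point on the path, the blind forecast that the transition state would be early holds: the saddle point is early.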